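The forecaster could see the two drawn molecules, the list of bonds that change, and the level and medium of the calculation to come. It could see no energy, no length and no bond order. Here partner A is `C[N-:8][N+:5]#[C:3]C(F)(F)F`, which bears C3, N5 and N8, and partner B is `[CH2:2]=[CH:9]C1CC1`, which bears C2 and C9. The whole change is `C[N-:8][N+:5]#[C:3]C(F)(F)F.C1CC1[CH:9]=[CH2:2]>>C[N:8]1[N:5]=[C:3](C(F)(F)F)[CH2:2][C@H:9]1C1CC1`.

What do the drawings alone fix? In partner A a carbon that bears the trifluoromethyl group is joined to a central nitrogen, and that nitrogen to an end nitrogen that bears a methyl group and a formal negative charge. In partner B a vinyl group hangs on a three-membered ring. C3-C2 forms and N8-C9 forms, so a five-membered ring closes, with the cyclopropyl group on C9.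

How high did the forecaster place the barrier? The forecaster reasoned that the trifluoromethyl group would pull the orbital energies of its partner down. It thought that the cyclopropyl group would act as a mild donor toward the alkene. The forecaster concluded that the two effects should shrink the orbital gap, so that the climb should stay within reach for a cycloaddition.

Where on the way did it place the saddle point? The forecaster argued that two pi bonds would be traded for two sigma bonds and a ring, so that the reaction should release a great deal of heat. It inferred that the transition state should therefore come early, with both new bonds still stretched.

Which of the two new bonds was expected to be the shorter one there? The forecaster reasoned that the carbon end of the three-atom unit would reach for the open end of the alkene and that this contact should be the tighter. It thought that the nitrogen end, next to the cyclopropyl group, would trail and should stand at a greater distance.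

Now the geometry of the optimised saddle point, where the reacting atoms form a ring of five. The carbon-carbon contact comes as C3-C2 at 2.16 Å at the transition state, to be set beside C3-C2 at 1.51 Å at the product end of the path. For this distance, the blind forecast of 2.22 Å for C3-C2 at the transition state came out 0.06 Å too long, which counts as a hit.

The other contact is the one from nitrogen. The same structure has N8-C9 at 2.79 Å, and the finished ring has N8-C9 at 1.48 Å at the product end of the path. The blind forecast of 2.45 Å for N8-C9 at the transition state came out 0.34 Å too short.

What moves at the saddle point? The vibrational analysis yields a single imaginary frequency of 277i cm-1, and of the stretching of the two forming bonds in the imaginary mode, C3-C2 makes up 91%.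

How far have the bonds come? A word on terms is needed: by bond order is meant the Wiberg bond order in the IAO basis, by charge the IAO charge, at B3LYP-D3(BJ)/def2-SVP. In these terms C3-C2 stands at 30% of its change in bond order at the transition state, while N8-C9 stands at 13% of its change in bond order. Beyond that, on average the two forming bonds stand at 22% of their change in bond order. As to the place of the saddle point on the path, the blind forecast that the transition state would be early holds: the transition state is early.

What does the approach cost each partner? The convention for the energies is this: what follows is enthalpy at ωB97X-D/def2-TZVP on geometries from B3LYP-D3(BJ)/def2-SVP in the gas phase wherever nothing else is named, with each barrier counted from the separated molecules. Splitting the electronic barrier into its parts, the 12.1 kcal/mol of electronic energy to distort partner A, the 2.8 kcal/mol of electronic energy to distort partner B and the electronic interaction energy of -14.0 kcal/mol between them add up to the barrier of 0.9 kcal/mol in electronic energy above the separated molecules at B3LYP-D3(BJ)/def2-SVP in the gas phase.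

Which way does charge flow between the two? On the orbital side, the gap from the HOMO of partner B to the LUMO of partner A at B3LYP-D3(BJ)/def2-SVP, 5.1 eV, is smaller than the gap from the HOMO of partner A to the LUMO of partner B at B3LYP-D3(BJ)/def2-SVP, 7.4 eV. At the saddle point partner A has taken up 0.13 e of charge at the transition state.

What lies at the end of the path? The calculation finds a -69.6 kcal/mol reaction energy in enthalpy between the separate, relaxed molecules of the two sides at ωB97X-D/def2-TZVP//B3LYP-D3(BJ)/def2-SVP in the gas phase.

How high is the climb, finally? With the small basis set the same geometry yields a barrier of 4.7 kcal/mol in enthalpy above the separated molecules at ωB97X-D/def2-SVP//B3LYP-D3(BJ)/def2-SVP in the gas phase. With the triple-zeta basis set it comes to a barrier of 8.0 kcal/mol in enthalpy above the separated molecules at ωB97X-D/def2-TZVP//B3LYP-D3(BJ)/def2-SVP in the gas phase. Against that number, the blind forecast of 12.5 kcal/mol for the barrier in enthalpy above the separated molecules at ωB97X-D/def2-TZVP//B3LYP-D3(BJ)/def2-SVP in the gas phase came out 4.5 kcal/mol too high.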